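In `C1CC1[C:3]#[N+:8][O-:9].C[C:4]#[C:5]C>>C[c:4]1[c:3](C2CC2)[n:8][o:9][c:5]1C`, C3 carries a cyclopropyl group and is triply bonded to N8, which bears the formal positive charge, while O9 bears the formal negative charge. Each carbon of the triple bond C4-C5 carries one methyl group. As drawn, from left to right, this step is a 1,3-dipolar cycloaddition of a nitrile oxide to an alkyne. Two bonds form, C3-C4 and O9-C5, and the five reacting atoms make up a ring at the transition state. This one saddle point raises questions of bookkeeping. How high is the barrier, which kind of energy is being quoted, and from which zero is it counted?

The convention comes first: unless something else is named, barriers are counted from the separated molecules and given in electronic energy, in the gas phase, at ωB97M-V/def2-TZVP//B3LYP-D3(BJ)/def2-SVP. The calculation gives a barrier that comes to 16.5 kcal/mol in electronic energy above the separated molecules at ωB97M-V/def2-TZVP//B3LYP-D3(BJ)/def2-SVP in the gas phase. The next kind of energy brings in vibration at its lowest level, and the step then has a barrier that comes to 17.6 kcal/mol in electronic energy with zero-point energy above the separated molecules at ωB97M-V/def2-TZVP//B3LYP-D3(BJ)/def2-SVP in the gas phase. The enthalpy of activation is the enthalpy difference between the transition state and the reactants, which includes zero-point and thermal energy terms. For this step the value is a barrier that comes to 16.9 kcal/mol in enthalpy above the separated molecules at ωB97M-V/def2-TZVP//B3LYP-D3(BJ)/def2-SVP in the gas phase. Turning to free energy, the saddle point lies at a barrier that comes to 29.8 kcal/mol in free energy (harmonic, 1 atm) above the separated molecules at ωB97M-V/def2-TZVP//B3LYP-D3(BJ)/def2-SVP in the gas phase. The treatment of the low modes is the next choice, and it leads to a barrier that comes to 29.6 kcal/mol in free energy (low modes after Grimme, 1 atm) above the separated molecules at ωB97M-V/def2-TZVP//B3LYP-D3(BJ)/def2-SVP in the gas phase. The standard state is a further choice. With harmonic modes it leads to a barrier that comes to 27.9 kcal/mol in free energy (harmonic, 1 M) above the separated molecules at ωB97M-V/def2-TZVP//B3LYP-D3(BJ)/def2-SVP in the gas phase, and the treatment of low modes gives a barrier that comes to 27.7 kcal/mol in free energy (low modes after Grimme, 1 M) above the separated molecules at ωB97M-V/def2-TZVP//B3LYP-D3(BJ)/def2-SVP in the gas phase.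

What happens when the zero moves? The two molecules can also be counted from the complex that they form, and this zero gives a barrier that comes to 20.8 kcal/mol in electronic energy above the complex of the two partners at ωB97M-V/def2-TZVP//B3LYP-D3(BJ)/def2-SVP in the gas phase. The same zero yields a barrier that comes to 22.9 kcal/mol in free energy (low modes after Grimme, 1 atm) above the complex of the two partners at ωB97M-V/def2-TZVP//B3LYP-D3(BJ)/def2-SVP in the gas phase. How far apart do the two zeros lie at the geometry level? Counted from the complex of the two partners the barrier in electronic energy at B3LYP-D3(BJ)/def2-SVP in the gas phase is 5.9 kcal/mol higher than counted from the separated molecules. Keep basis-set superposition in mind: with a double-zeta basis, partners that sit close use each other's basis functions, so the complex and the saddle point both come out a few kcal/mol too low relative to the separated molecules.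

Where does the step lead? The path ends with a reaction energy that comes to -73.7 kcal/mol in electronic energy between the minima at the two ends of the path at B3LYP-D3(BJ)/def2-SVP in the gas phase. The path also ends with a reaction energy that comes to -79.0 kcal/mol in electronic energy between the minima at the two ends of the path at ωB97M-V/def2-TZVP//B3LYP-D3(BJ)/def2-SVP in the gas phase.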